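Student: What is "the barrier" of this step, when one saddle point can be quoted as so many numbers?

Tutor: Look at the drawing first: `COC(=O)[c:1]1[cH:8][cH:7]o[cH:3]1.c1coc([CH:2]=[O:4])n1>>COC(=O)[C:1]1=[CH:8][C@@H:7]2O[C@H:3]1[C@H:2](c1ncco1)[O:4]2`. The ester group sits on C1, which is bonded to C3 and C8. C3 and C7 are the two ring carbons beside the ring oxygen. In the other molecule the oxazole ring carries C2, the aldehyde carbon, double-bonded to O4. Two bonds form, C3-C2 and C7-O4. C2-O4, C3-C1 and C8-C7 each drop to a single bond, and C1-C8 rises to a double bond. As drawn, from left to right, this step is a hetero-Diels-Alder reaction of a diene with a heterodienophile. The transition state is endo, and its reacting atoms form a ring of six atoms.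

The forecaster reasoned that the ester group would draw density from the diene and that the oxazole ring would make the aldehyde an acceptor. The forecaster concluded that both molecules would pull the same way and that the electronic match would be poor. The forecaster argued that the furan ring would have to give up its stabilisation. It expected the strong carbon-oxygen double bond to be a costly sacrifice. The cost of the bridged skeleton should nearly cancel the gain from the new single bonds.

Now the numbers, and one convention for them: unless something else is named, barriers are counted from the separated molecules and given in electronic energy, in the gas phase, at ωB97M-V/def2-TZVP//B3LYP-D3(BJ)/def2-SVP. The calculation arrives at a barrier of 22.5 kcal/mol in electronic energy above the separated molecules at ωB97M-V/def2-TZVP//B3LYP-D3(BJ)/def2-SVP in the gas phase. The blind forecast of 29.0 kcal/mol for the barrier in electronic energy above the separated molecules at ωB97M-V/def2-TZVP//B3LYP-D3(BJ)/def2-SVP in the gas phase turned out 6.5 kcal/mol too high.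

Zero-point energy is the energy of vibration that a molecule keeps even at absolute zero. With that term the step has a barrier of 23.9 kcal/mol in electronic energy with zero-point energy above the separated molecules at ωB97M-V/def2-TZVP//B3LYP-D3(BJ)/def2-SVP in the gas phase. Enthalpy comes next, with a barrier of 23.2 kcal/mol in enthalpy above the separated molecules at ωB97M-V/def2-TZVP//B3LYP-D3(BJ)/def2-SVP in the gas phase. Free energy brings a barrier of 37.5 kcal/mol in free energy (harmonic, 1 atm) above the separated molecules at ωB97M-V/def2-TZVP//B3LYP-D3(BJ)/def2-SVP in the gas phase. The treatment of low modes brings a barrier of 38.3 kcal/mol in free energy (low modes after Grimme, 1 atm) above the separated molecules at ωB97M-V/def2-TZVP//B3LYP-D3(BJ)/def2-SVP in the gas phase. The other standard state gives a barrier of 35.6 kcal/mol in free energy (harmonic, 1 M) above the separated molecules at ωB97M-V/def2-TZVP//B3LYP-D3(BJ)/def2-SVP in the gas phase. Its counterpart with the treated low modes is a barrier of 36.4 kcal/mol in free energy (low modes after Grimme, 1 M) above the separated molecules at ωB97M-V/def2-TZVP//B3LYP-D3(BJ)/def2-SVP in the gas phase.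

Keep the geometries and change the level. The barrier in electronic energy above the separated molecules in the gas phase, always with the saddle point and the minima on both sides as optimised at B3LYP-D3(BJ)/def2-SVP, comes to 21.7 kcal/mol at B3LYP-D3(BJ)/def2-SVP, 30.0 kcal/mol at B3LYP/6-31G(d), 22.3 kcal/mol at M06-2X/6-311+G(d,p), 22.6 kcal/mol at ωB97X-D/def2-SVP and 22.5 kcal/mol at ωB97M-V/def2-TZVP. Taking the levels one by one, going from B3LYP-D3(BJ)/def2-SVP to B3LYP/6-31G(d)//B3LYP-D3(BJ)/def2-SVP, in electronic energy in the gas phase, raises the barrier, counted from the separated molecules, by 8.3 kcal/mol. Next, going from B3LYP-D3(BJ)/def2-SVP to M06-2X/6-311+G(d,p)//B3LYP-D3(BJ)/def2-SVP, in electronic energy in the gas phase, moves the barrier, counted from the separated molecules, by 0.6 kcal/mol: the two values count as about the same. Likewise, going from B3LYP-D3(BJ)/def2-SVP to ωB97X-D/def2-SVP//B3LYP-D3(BJ)/def2-SVP, in electronic energy in the gas phase, moves the barrier, counted from the separated molecules, by 0.9 kcal/mol: the two values count as about the same.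

Continuum solvent comes last, in four settings. First, at B3LYP-D3(BJ)/def2-SVP, in electronic energy, a conductor-like polarizable continuum model of acetonitrile in place of the gas phase moves the barrier, counted from the separated molecules, by 0.0 kcal/mol: the two values count as about the same. Second, at B3LYP-D3(BJ)/def2-SVP, in electronic energy, the SMD (solvation model based on density) continuum model of acetonitrile in place of the gas phase moves the barrier, counted from the separated molecules, by 1.0 kcal/mol: the two values count as about the same. Third, at B3LYP-D3(BJ)/def2-SVP, in electronic energy, a conductor-like polarizable continuum model of toluene in place of the gas phase moves the barrier, counted from the separated molecules, by 0.0 kcal/mol: the two values count as about the same. Fourth, at B3LYP-D3(BJ)/def2-SVP, in electronic energy, the SMD (solvation model based on density) continuum model of toluene in place of the gas phase moves the barrier, counted from the separated molecules, by 0.1 kcal/mol: the two values count as about the same.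

Where does the step lead? It has a reaction energy that comes to 5.4 kcal/mol in electronic energy between the minima at the two ends of the path at ωB97M-V/def2-TZVP//B3LYP-D3(BJ)/def2-SVP in the gas phase. It also has a reaction energy that comes to 13.1 kcal/mol in electronic energy between the minima at the two ends of the path at B3LYP-D3(BJ)/def2-SVP in the gas phase. The step shows a reaction energy that comes to 0.4 kcal/mol in electronic energy between the separate, relaxed molecules of the two sides at ωB97M-V/def2-TZVP//B3LYP-D3(BJ)/def2-SVP in the gas phase. On the reaction energy, the blind forecast of -7.0 kcal/mol for the reaction energy in electronic energy between the separate, relaxed molecules of the two sides at ωB97M-V/def2-TZVP//B3LYP-D3(BJ)/def2-SVP in the gas phase turned out 7.4 kcal/mol too low.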